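At the reactant end of the path stand two partners, and the drawing tells me what has to be made: `C/[N+:6]([CH2-:9])=[CH:3]/[C:7](C)=O.COC[CH:8]=[CH2:4]>>COC[C@@H:8]1[C@H:3]([C:7](C)=O)[N:6](C)[CH2:9][CH2:4]1`

As drawn, from left to right, this step is a 1,3-dipolar cycloaddition of an azomethine ylide to an alkene.

Take the left-hand partner, `[CH2-:9]/[N+:6](C)=[CH:3]\[C:7](C)=O`, atom by atom. N6 carries the positive formal charge and a methyl group. It is bonded to C9, a methylene end with the negative formal charge, and it has a double bond to C3. C3 carries one hydrogen and the acetyl group, whose carbonyl carbon is C7. The other partner, `[CH2:4]=[CH:8]COC`, is a terminal alkene: C4 is its unsubstituted methylene end, and C8 bears the methoxymethyl group.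

Now I match the ends on the drawing. C3 pairs with C8, and C9 pairs with C4. Two bonds form, C3-C8 and C9-C4, and C8-C4 and C3-N6 each drop to a single bond. No bond is drawn as breaking, and every heavy atom of both partners stays in the product. The product, `COC[C@H:8]1[CH2:4][CH2:9][N:6](C)[C@H:3]1[C:7](C)=O`, holds a five-membered ring with one nitrogen in it, and the acetyl group and the methoxymethyl group sit on neighbouring ring carbons. The drawn charges on N6 and C9 are gone, and N6 is a neutral amine nitrogen. The calculation treats the exo transition state, with methoxymethyl as the reference group, in the form with the acetyl carbonyl group s-cis to the C3-N6 double bond.

Two things are open for me: where the transition state lies on the path, and how high it stands. The level is B3LYP-D3(BJ)/def2-SVP in the gas phase, the energies are given in electronic energy and a barrier is counted from the complex of the two partners, unless something else is named. By bond order is meant the Wiberg bond order in the IAO basis, by charge the IAO charge.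

Where does the transition state lie? 40% of the stretch of the path in which the bonds change lies before the transition state. The atoms to watch are C3 with C8, and C9 with C4. The point at 40% of the stretch of the path in which the bonds change has an electronic energy at B3LYP-D3(BJ)/def2-SVP in the gas phase of 6.9 kcal/mol above the complex of the two partners, with 2.66 Å for C3-C8 (bond order 0.22), 2.16 Å for C9-C4 (0.39).

How high is the barrier? The climb comes out as a barrier that comes to 6.9 kcal/mol above the complex of the two partners, in electronic energy at B3LYP-D3(BJ)/def2-SVP in the gas phase, and as a barrier that comes to 9.5 kcal/mol above the complex of the two partners, in electronic energy at ωB97M-V/def2-TZVP//B3LYP-D3(BJ)/def2-SVP in the gas phase.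

How far have the two forming bonds come at the transition state? Early or late is judged here by the bond orders: on average the two forming bonds have come 31% of their way at the transition state (early under 40%, late over 60%), which makes it early; the place on the way, in per cent of the stretch, is a second measure. The path runs in one stage.

Now look again at C3-C8 and C9-C4. The point at 100% of the stretch of the path in which the bonds change has an electronic energy at B3LYP-D3(BJ)/def2-SVP in the gas phase of 32.7 kcal/mol below the complex of the two partners, with 1.76 Å for C3-C8 (bond order 0.86), 1.55 Å for C9-C4 (0.98). At 100% of that stretch the path is not yet at its end: the energy there lies 8.4 kcal/mol above the minimum at the product end of the path. For the step as a whole the calculation gives a -41.1 kcal/mol reaction energy between the minima at the two ends of the path, in electronic energy at B3LYP-D3(BJ)/def2-SVP in the gas phase. For steps much like this one the more reliable ωB97M-V/def2-TZVP puts the reaction energy about 8 kcal/mol lower than B3LYP-D3(BJ)/def2-SVP does, which would make it about -49 kcal/mol for this step.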